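`N#CC[C@@H:8]1[CH2:2][CH:6]=[N:7]1>>N#CC/[CH:8]=[N:7]/[CH:6]=[CH2:2]`

`Fc1ccc([C@@H:8]2[CH2:2][CH:6]=[N:7]2)cc1>>Fc1ccc(/[CH:8]=[N:7]/[CH:6]=[CH2:2])cc1`

Each of the two reactions drawn here, read from left to right, is a four-electron ring opening of a 1-azetine.

The cyanomethyl member and the 4-fluorophenyl member share the same four-membered ring, made up of C2, C6, N7 and C8, and the same bond changes. In each reactant, C6 and N7 are joined by a double bond, and C6 carries one hydrogen. C2 is a methylene carbon bonded to C6 and C8. C8 is a saturated stereocentre bonded to N7, C2, one hydrogen and one substituent. The ring opens as C2-C8 breaks. In the same step, C2-C6 rises to a double bond, N7-C8 rises to a double bond, and C6-N7 drops to a single bond. The one group that differs stands on C8, an end of the bond that breaks. In the cyanomethyl member, that group is a methylene carbon bearing a cyano group, and this methylene carbon is the atom bonded to C8. In the 4-fluorophenyl member, a benzene ring is bonded directly to C8, with a fluorine atom at the ring position opposite that bond. Each product is an open-chain vinyl imine with the atom sequence C2, C6, N7, C8, and C8 keeps its hydrogen and its group.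

Each structure is the one optimised in the gas phase, with the solvent model added by a single-point calculation; no lower barrier is named where the two lie within 1.0 kcal/mol; the kind of energy and the level stay the same throughout: electronic energy, at B3LYP-D3(BJ)/def2-SVP; for either member a barrier is the height above the reactant at its lowest located minimum.

For the cyanomethyl member the barrier in the gas phase is 32.9 kcal/mol, for the 4-fluorophenyl member it is 25.5 kcal/mol: the 4-fluorophenyl member has the lower barrier, by 7.4 kcal/mol.

In a conductor-like polarizable continuum model of acetonitrile the calculation gives 33.3 kcal/mol for the cyanomethyl member and 25.9 kcal/mol for the 4-fluorophenyl member; the 4-fluorophenyl member's is the lower by 7.4 kcal/mol.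

From the gas phase to the conductor-like model of acetonitrile the cyanomethyl member's barrier moves by +0.4 kcal/mol and the 4-fluorophenyl member's by +0.4 kcal/mol: taken as the 4-fluorophenyl member's barrier less the cyanomethyl member's, the gap is -7.4 kcal/mol before the change and after, the same to the tenth.

For the 399 pairs counted in this class, which 336 reactions make up, barriers move by 0.4 kcal/mol in the median, gaps by 0.4 kcal/mol, each taken without its sign; in eight of ten pairs the gap moves by 0.9 kcal/mol at most; where the gap is called in the gas phase, in 266 pairs, the order holds in the conductor-like model of acetonitrile in 248, turns in none and is too close to call in 18; this pair is one of those counted.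

When a further pair of the class is taken up, what the gap is in the gas phase serves as the estimate in the conductor-like model of acetonitrile, and eight of ten stay within 0.9 kcal/mol of that; the barriers themselves move no further in this class: 0.4 kcal/mol in the median against 0.4 kcal/mol; what is counted is what the change of medium does to a pair's gap, not the error of the continuum model.

For this pair the gap's move is 0.0 kcal/mol: within the 0.9 kcal/mol that covers eight cases of ten; the order of the two holds, with the 4-fluorophenyl member the lower in the gas phase as in the conductor-like model of acetonitrile.

How often such an estimate holds was counted on some computed cases of the class; for further cases it may hold less often.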